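The forecaster had the drawn structures, the list of bonds that change, the level of theory and the medium; it had no energy, no optimised geometry and no bond order from the calculation. What the drawings show is quickly told: partner A is `[H]/N=[C:2]1\C[CH:5]1[OH:7]`, which bears C2, C5, H7 and O7, and partner B is `[NH:1]=[C:9]=O`, which bears N1 and C9. Partner A is a three-membered carbon ring. One ring carbon, C2, carries an exocyclic imine nitrogen; its ring neighbour C5 carries a hydroxyl group made of O7 and H7; the remaining ring atom is a methylene carbon. Partner B is a cumulated chain in which C9 stands between an oxygen atom and N1, and N1 bears one hydrogen. In the product `[H]/N=[C:2](\C[CH:5]=[O:7])[C:9]([NH2:1])=O` the ring is gone. C9-C2 forms and N1-H7 forms, while C2-C5 breaks and O7-H7 breaks. C5 ends as an aldehyde carbon, and C9 ends as the carbonyl carbon of a primary amide attached to the imine carbon. At the transition state the reacting atoms form a ring of six atoms.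

The forecaster pictured this as a closed shift of bonds in which the ring bond of partner A would play the part of an allylic bond to hydrogen in an ene reaction, but that match is mistaken: O7-H7 plays that part, and the ring bond stands in for the π bond of the ene. It reasoned that the opening of the small ring and the electrophilic central carbon of partner B should lower the cost. The forecaster thought that the hydroxyl hydrogen would be well placed to reach the nitrogen. Against this, the forecaster argued that C2 would have to act as the nucleophilic carbon, and that negative character on an imine carbon should be uncomfortable. It expected a barrier between that of an unassisted ring opening and that of an ordinary ene reaction of an enol. For the hydrogen, the forecaster reasoned that the nitrogen would become basic only as the new carbon-carbon bond developed. The hydrogen should therefore lie closer to the oxygen it leaves than to the nitrogen it joins. The forecaster judged that bond making and bond breaking would be balanced, and that the transition state should stand in the middle of the path.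

The geometry comes before any energy. The optimised path starts with an O7-H7 distance of 0.98 Å at the reactant end of the path, and the saddle point has an O7-H7 distance of 1.26 Å at the transition state. For this breaking bond, the forecast of 1.12 Å for O7-H7 came out 0.14 Å too short, which counts as a hit. On the receiving side of the hydrogen, the saddle point shows an N1-H7 distance of 1.22 Å, against an N1-H7 distance of 1.01 Å at the product end of the path. The blind forecast of 1.30 Å for N1-H7 at the transition state came out 0.08 Å too long, which counts as a hit. The two carbon-carbon bonds complete the six-atom ring: the computed structure has a C9-C2 distance of 2.31 Å and a C2-C5 distance of 1.80 Å.

How far each bond has changed is read from bond orders, and here charges are IAO charges and bond orders are Wiberg bond orders in the IAO basis, at B3LYP-D3(BJ)/def2-SVP. For the two hydrogen contacts, O7-H7 has covered 54% of the way to its product bond order at the transition state, and N1-H7 has covered 55% of the way to its product bond order. In the carbon skeleton, C2-C5 has covered 45% of the way to its product bond order, whereas C9-C2 has covered 25% of the way to its product bond order. Over the whole set, on average the four forming and breaking bonds stand at 45% of their change in bond order, and the calculation assigns a synchronicity of 0.85 at the transition state. Regarding the place of the saddle point along the path, the blind forecast that the transition state would be central holds: the transition state is central.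

There remains the height of the saddle point. As a convention, barriers are counted from the separated molecules; unless something else is named they are given in electronic energy, in the gas phase, at M06-2X/def2-TZVP//B3LYP-D3(BJ)/def2-SVP. The geometry level itself yields a barrier of 33.5 kcal/mol in electronic energy above the separated molecules at B3LYP-D3(BJ)/def2-SVP in the gas phase. A single-point energy on the same structures gives a barrier of 40.9 kcal/mol in electronic energy above the separated molecules at ωB97M-V/def2-TZVP//B3LYP-D3(BJ)/def2-SVP in the gas phase. The reference value of this text is a barrier of 41.2 kcal/mol in electronic energy above the separated molecules at M06-2X/def2-TZVP//B3LYP-D3(BJ)/def2-SVP in the gas phase. Set against that number, the blind forecast of 32.0 kcal/mol for the barrier in electronic energy above the separated molecules at M06-2X/def2-TZVP//B3LYP-D3(BJ)/def2-SVP in the gas phase came out 9.2 kcal/mol too low.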